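`[H]/N=C1\C[NH:1][C:5](=O)[N:6]=[CH:9]1`

Note to self: the bonds of this step change in a ring of four reacting atoms at the saddle point, N1, C5, N6 and C9, and the reaction as drawn is `[H]/N=C1\C[NH:1][C:5](=O)[N:6]=[CH:9]1>>[H]/N=C1\C[NH:1][CH:9]1[N:6]=[C:5]=O`. The steps classed with this one are steps that start from one molecule, taken from a public data set and computed anew; they share one pattern of bonds with it: a carbon-nitrogen bond forms, a carbon-nitrogen bond breaks, a carbon-nitrogen single bond becomes a double bond and a carbon-nitrogen double bond becomes a single bond. The class takes in which changing bonds share an atom and leaves out all else in a structure; in size the members go up to 10 non-hydrogen atoms.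

The reactant is one six-membered ring of four carbons and two nitrogens, and the exocyclic imine group on one ring carbon is its only substituent besides the carbonyl oxygen. That imine-bearing carbon sits between a methylene carbon and C9. N1 carries one hydrogen and is bonded to the methylene carbon and to C5. C5 is a carbonyl carbon, joined by single bonds to N1 and N6. N6 carries no hydrogen and is double-bonded to C9. C9 carries one hydrogen.

Now the changes. N1-C9 forms and N1-C5 breaks. C9-N6 drops to a single bond, and C5-N6 rises to a double bond. New in the product is a four-membered ring made of N1, C9, the imine-bearing carbon and the methylene carbon. C9 now bears its hydrogen and N6 as a substituent, and N6, C5 and the oxygen make up an isocyanate group.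

The two barriers told here count from the minimum at the reactant end of the path; in this class one molecule passes through the saddle point; all at B3LYP-D3(BJ)/def2-SVP in the gas phase, the geometries and harmonic frequencies too. The energy that vibrations keep at absolute zero, the zero-point energy, differs between starting point and saddle point: that difference is added to the electronic barrier. For this step the calculation gives 60.6 kcal/mol in electronic energy and 58.5 kcal/mol with zero-point energy: its correction is -2.1 kcal/mol. -1.6 kcal/mol is the median correction over 99 of the class's steps, and -2.5 kcal/mol to -0.8 kcal/mol holds four in five of them; the step told here lies inside that range. Taking 1.6 kcal/mol off the electronic barrier of each of these steps gave the one with zero-point energy to within 0.9 kcal/mol in at least four cases in five: the margin to keep. Checked on this step itself: 59.0 kcal/mol from the rule, 58.5 kcal/mol from the calculation, a distance of 0.5 kcal/mol, inside the margin.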